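A: In the drawing, `c1c(ccc(-n2c(ccc2)[CH:4]=[O:2])c1)C(F)(F)F.C1C2=NN(c3ccccc3)[C:3]N2CC1.CO>>c1cc(ccc1C(F)(F)F)-n1cccc1[C@@H:4]([c:3]1[n+](-c2ccccc2)nc2CCCn12)[O-:2].CO`, C4 of the substrate carries O2, one hydrogen and a pyrrole ring. The ring nitrogen beside that ring carbon bears a phenyl ring with a trifluoromethyl group at its para position.

B: And the other molecule?

A: In the phenyltriazolylidene, C3 carries no hydrogen and sits between two ring nitrogens. One bears a phenyl ring; the other is shared with the second ring.

B: Which bonds change?

A: C4-C3 forms, and O2-C4 falls to a single bond. In the product, O2 carries a formal negative charge and the nitrogen with the phenyl ring a formal positive one. The methanol is drawn the same on both sides.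

A: The change drawn is an addition of an N-heterocyclic carbene to an aldehyde, with methanol beside the oxygen.

B: Then three questions are open. What does the new bond look like at the transition state, how high does the barrier lie, and where does the product side lie?

A: The optimised structures have C4-C3 at 1.99 Å at the saddle and C4-C3 measuring 1.55 Å at the path's product end.

B: What about the bonding at the transition state?

A: For the bonding, GFN2-xTB yielded the bond orders, of Wiberg's kind. The computed saddle point has a C4-C3 bond order of 0.42 in the transition state beside an O2-C4 bond order of 1.50.

B: Now the energies.

A: The source of energies and structures is a neural network potential named OrbMol v2. The potential aims to copy ωB97M-V/def2-TZVPD. A small network trained on like steps at the potential's target DFT level corrected each electronic energy. For this step, energies are gas-phase electronic energy, measured from the starting minimum; in that minimum the molecules form one complex.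

B: How high is the climb?

A: In the calculation, the climb comes out as an activation barrier of 8.1 kcal/mol. The start is one located arrangement of the partners, in one conformer, which need not be the lowest.

B: And the product side?

A: For the product side, the calculation gives an energy of reaction of 1.8 kcal/mol, from start to end of the path, with the products together as one complex. A hydrogen bond that is not drawn joins a hydroxyl hydrogen of the methanol to O2 at all three points.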